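`C/[C:7](=[CH:6]/[C:3](C(F)(F)F)=[O:8])[O:9][C:2](=O)c1ncco1`

A: As drawn, C2 is the carbonyl carbon of an ester, bonded to O9 and to the varied group. In `C/[C:7](=[CH:6]/[C:3](=[O:8])C(F)(F)F)[O:9][C:2](=O)c1ncco1` that group is oxazol-2-yl, joined through the ring carbon between the ring nitrogen and the ring oxygen. In `C/[C:7](=[CH:6]/[C:3](=[O:8])C(F)(F)F)[O:9][C:2](=O)c1ccccc1F` it is 2-fluorophenyl, with fluorine on the ring carbon next to the point of attachment. O9 sits on C7, which bears a methyl group, and C6 links C7 to C3, which bears a trifluoromethyl group and the ketone oxygen O8.

B: And the bonds that change?

A: O8-C2 forms and O9-C2 breaks, so the acyl group moves from one oxygen to the other. In the same step, O8-C3 drops to a single bond, C3-C6 rises to a double bond, C6-C7 drops to a single bond and C7-O9 rises to a double bond. The varied group stands on C2, the atom shared by O8-C2 and O9-C2.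

B: What would one expect from a group in that position?

A: The forecaster reasoned that the barrier would depend on how willing C2 would be to take up a second oxygen. It argued that a more electron-poor C2 should accept O8 more easily. The forecaster judged the 2-fluorophenyl group a mild acceptor and the oxazol-2-yl group a stronger one. It concluded that the oxazol-2-yl member should have the lower barrier, and it guessed a size for the gap.

B: To the energies, then.

A: What follows is electronic energy at ωB97M-V/def2-TZVP on geometries from B3LYP-D3(BJ)/def2-SVP in the gas phase wherever nothing else is named, with each barrier counted from the reactant at its lowest located minimum. The blind forecast that the oxazol-2-yl member would have the lower barrier does not hold: the barrier in electronic energy above the reactant at its lowest located minimum at ωB97M-V/def2-TZVP//B3LYP-D3(BJ)/def2-SVP in the gas phase for the oxazol-2-yl member, 17.7 kcal/mol, is higher than that for the 2-fluorophenyl member, 16.2 kcal/mol. The blind forecast of 1.5 kcal/mol for the gap by which the oxazol-2-yl member would lie below the other, both barriers taken in electronic energy above the reactant at its lowest located minimum at ωB97M-V/def2-TZVP//B3LYP-D3(BJ)/def2-SVP in the gas phase, came out 3.0 kcal/mol too large.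

B: Read from one member to the other?

A: In the computed pair, the barrier in electronic energy above the reactant at its lowest located minimum at ωB97M-V/def2-TZVP//B3LYP-D3(BJ)/def2-SVP in the gas phase of the oxazol-2-yl member lies 1.5 kcal/mol above that of the 2-fluorophenyl member.

B: Now the transition states. How far have O8-C2 and O9-C2 come, and what charges sit on O8, O9 and C2?

A: Charges are IAO charges and bond orders are Wiberg bond orders in the IAO basis, at B3LYP-D3(BJ)/def2-SVP. The two members are about the same in the mean share of their change in bond order that the two forming and breaking bonds have made, the charge on O8, the charge on O9 and the charge on C2, all at the transition state. At the transition state of the oxazol-2-yl member, O9-C2 and O8-C2 are about equally far along.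

B: How evenly do the bonds change?

A: The calculation finds that the synchronicity at the transition state of the oxazol-2-yl member, 1.00, is larger than that at the transition state of the 2-fluorophenyl member, 0.93.

B: Where along the path do the two transition states stand?

A: In the optimised structures, the transition state is central in both members.

B: Where does the step end?

A: On the product side, the reaction energy in electronic energy between the separate, relaxed molecules of the two sides at ωB97M-V/def2-TZVP//B3LYP-D3(BJ)/def2-SVP in the gas phase for the 2-fluorophenyl member, 0.3 kcal/mol, and that for the oxazol-2-yl member, 0.5 kcal/mol, are about the same.

B: Is there a second pair of barriers to look at?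

A: In the calculation, the barrier in electronic energy above the reactant at its lowest located minimum at B3LYP-D3(BJ)/def2-SVP in the gas phase for the 2-fluorophenyl member, 13.8 kcal/mol, is lower than that for the oxazol-2-yl member, 16.2 kcal/mol.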